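`O=[C:1]1[CH2:9][C:4](Cl)=[C:8](Cl)[CH2:3][O:5]1>>O=[C:1]=[O:5].Cl[C:4](=[CH2:9])[C:8](Cl)=[CH2:3]`

`COC(=O)c1ccc([C:4]2=[C:8](Cl)[CH2:3][O:5][C:1](=O)[CH2:9]2)cc1>>COC(=O)c1ccc([C:4]([C:8](Cl)=[CH2:3])=[CH2:9])cc1.O=[C:1]=[O:5]`

Each of the two reactions drawn here, read from left to right, is a retro-hetero-Diels-Alder loss of carbon dioxide from a 3,6-dihydro-2-pyranone to a diene.

The single change between the two structures is the group on C4: a chlorine atom in the chloro member, and in the 4-(methoxycarbonyl)phenyl member a benzene ring bonded to C4 that carries a methyl ester at the ring position opposite that link. The rest of the drawing is common to both. Each molecule is a six-membered cyclic ester whose ring runs C1, C9, C4, C8, C3, O5. C1 is the carbonyl carbon, C9 and C3 are methylene carbons, O5 is the ring oxygen, and a double bond joins C4 to C8, with a chlorine atom on C8. Two bonds break, C9-C1 and C3-O5, and no bond forms between atoms that were apart. C4-C8 drops to a single bond. C9-C4 rises to a double bond, C8-C3 rises to a double bond, and O5-C1 rises to a double bond. The varied group therefore stands on an atom that belongs to neither breaking bond: C4 is next to C9, one end of the breaking C9-C1 bond. C1 and O5 leave with the carbonyl oxygen as carbon dioxide. The other product is the diene C9, C4, C8, C3, which has chlorine on C8 and, on C4, the group of its member.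

Electronic energy and the gas phase apply to every barrier here; for either member a barrier is the height above the reactant at its lowest located minimum; both levels use one set of geometries, optimised at B3LYP-D3(BJ)/def2-SVP; gaps of 1.0 kcal/mol or less are left uncalled.

At M06-2X/def2-TZVP, the chloro member has a barrier of 49.8 kcal/mol and the 4-(methoxycarbonyl)phenyl member one of 47.6 kcal/mol, a gap of 2.2 kcal/mol with the 4-(methoxycarbonyl)phenyl member as the lower.

The chloro member comes to a barrier of 47.9 kcal/mol at ωB97M-V/def2-TZVP, the 4-(methoxycarbonyl)phenyl member to one of 45.8 kcal/mol: the 4-(methoxycarbonyl)phenyl member has the lower barrier, by 2.1 kcal/mol.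

With the change of level the chloro member's barrier moves by -1.9 kcal/mol and the 4-(methoxycarbonyl)phenyl member's by -1.8 kcal/mol; the 4-(methoxycarbonyl)phenyl member's barrier less the chloro member's makes a gap of -2.2 kcal/mol before the change and of -2.1 kcal/mol after, a move of 0.1 kcal/mol.

With 387 pairs of 306 reactions of this class counted, a barrier's move has a median size of 1.5 kcal/mol, a gap's move one of 0.2 kcal/mol, and eight of ten gaps move by no more than 0.4 kcal/mol; of the 255 pairs whose gap is called at M06-2X/def2-TZVP, the order at ωB97M-V/def2-TZVP is the same in 243, the reverse in none and too close to call in 12; this pair is one of those counted.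

For a further pair of this class, the estimate of the gap at ωB97M-V/def2-TZVP is the gap at M06-2X/def2-TZVP, to within 0.4 kcal/mol in eight cases of ten; against a gap's 0.2 kcal/mol, a barrier's own median move is 1.5 kcal/mol: twice as much or more; none of these numbers says how accurate either level is.

For this pair the gap's move is 0.1 kcal/mol: within the 0.4 kcal/mol that covers eight cases of ten; the pair's order holds: the 4-(methoxycarbonyl)phenyl member has the lower barrier at M06-2X/def2-TZVP and at ωB97M-V/def2-TZVP.

How often such an estimate holds was counted on some computed cases of the class; for further cases it may hold less often.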